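Problem. The amide `C=NC(=C)C(=O)N(C)C` gives up carbon monoxide, and the dimethylamino group is found on the carbon that bore the carbonyl group: `C=N[C:9](=C)[C:7](=[O:1])[N:4](C)C>>[O+:1]#[C-:7].C=N[C:9](=C)[N:4](C)C`. How high is the barrier of this step, and what is its reaction energy? On the convention of the answer: what follows is electronic energy at B3LYP-D3/TZVP in the gas phase wherever nothing else is named, with each barrier counted from the reactant as the data set optimised it on its own. Bond orders and charges are ours, at B3LYP-D3(BJ)/def2-SVP on the geometries of the RGD1 data set; the energies are that set's own, at B3LYP-D3/TZVP; the set assigned the saddle point to this reaction with a trained classifier, and it reports no path followed from it at a DFT level.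

Solution. What do the drawn structures say? In the reactant the carbonyl carbon C7 has three neighbours: the oxygen O1, the amide nitrogen N4 with its two methyl groups, and C9, the carbon that also bears a methylene group by a double bond and the imine nitrogen. In the products C7 keeps O1 alone, and N4 is bonded to C9. So C7-C9 breaks, N4-C7 breaks, and N4-C9 forms. These three bonds join three atoms, so the reacting atoms N4, C7 and C9 make a three-membered ring at the saddle point, with O1 outside it on C7.

What has to be known next is the look of that ring. How far apart are its three atoms? The calculation gives lengths of 1.86 Å for N4-C9 and 1.97 Å for C7-C9 and 1.59 Å for N4-C7 at the transition state.

Distances alone do not tell how much bonding is left in each edge, and a measure has to be named: the bond orders are of Wiberg's kind, in the IAO basis and the charges are IAO charges, at B3LYP-D3(BJ)/def2-SVP on the data set's geometries. For the new edge the calculation gives N4-C9 with a bond order of 0.51 at the transition state. Which of the two bonds from C7 holds what? Here the bond order of C7-C9 at the transition state, 0.42, is smaller than that of N4-C7, 0.83. And the carbonyl bond, which is drawn double in the reactant and triple in carbon monoxide? The calculation gives C7-O1 with a bond order of 1.90 at the transition state.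

A bond order at one structure says nothing of each bond's share of its own change between reactant and product. What are these shares? For the new bond, N4-C9 has made 46% of its change in bond order. For the two that break, C7-C9 has made 55% of its change in bond order, and N4-C7 has made 32% of its change in bond order. Where does that place the saddle point as a whole? On average the three forming and breaking bonds have made 44% of their change in bond order on average, and the saddle point is central. How evenly do the three bonds share the change? The calculation gives a synchronicity of 0.86 at the transition state.

Now the energies. What does a ring of three atoms with two bonds of C7 breaking cost? The calculation gives a barrier in electronic energy at B3LYP-D3/TZVP in the gas phase (above the reactant as the data set optimised it on its own) that comes to 92.2 kcal/mol. What is the balance of energy between the amide and the two products? The calculation gives a 19.4 kcal/mol reaction energy in electronic energy at B3LYP-D3/TZVP in the gas phase (between the molecules of the two sides, each as the data set optimised it on its own). And what of the way back, the insertion of carbon monoxide between N4 and C9? For that the calculation gives a reverse barrier of 72.8 kcal/mol in electronic energy at B3LYP-D3/TZVP in the gas phase (above the separate products, each as the data set optimised it on its own).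

The answer: a barrier of 92.2 kcal/mol in electronic energy at B3LYP-D3/TZVP in the gas phase (above the reactant as the data set optimised it on its own); a reaction energy of 19.4 kcal/mol in electronic energy at B3LYP-D3/TZVP in the gas phase (between the molecules of the two sides, each as the data set optimised it on its own).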